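Let us begin with the bonds, and you can follow them by the labels in `C[C@H:7]1C[N:1]=[CH:5][O:6]1>>C[C@H:7]1C[N:1]1[CH:5]=[O:6]`. C7-N1 forms and C7-O6 breaks. Beside them, C5-O6 rises to a double bond and N1-C5 drops to a single bond. You can read all of that off the two drawings.

What do you start from? You start from `C[C@H:7]1C[N:1]=[CH:5][O:6]1`, a ring of five atoms in which O6 joins C7 to C5 and C5 is doubly bonded to N1. Where do you end? You end at `C[C@H:7]1C[N:1]1[CH:5]=[O:6]`, a ring of three atoms that holds N1 and C7, with the formyl group on N1. The carbon C7, which bears the methyl group, changes its partner from O6 to N1.

Which atoms take part at the saddle point? They are N1, C5, O6 and C7, and at the saddle point these reacting atoms form a ring of four atoms.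

The saddle point and the minima on both sides were optimised at B3LYP-D3(BJ)/def2-SVP, and the two further levels are single points on those geometries. Now you have the questions. How high is the barrier at the level of the geometries? What do the two further levels make of the same step? And by how much does the number move with each change of level?

You need a convention before any energy: what follows is electronic energy at B3LYP-D3(BJ)/def2-SVP in the gas phase wherever nothing else is named, with each barrier counted from the minimum at the reactant end of the path.

Here are the barriers, level after level: on the geometries optimised at B3LYP-D3(BJ)/def2-SVP, the saddle point's and those of the minima on both sides, the barrier in electronic energy above the minimum at the reactant end of the path in the gas phase comes to 53.6 kcal/mol at B3LYP-D3(BJ)/def2-SVP, 60.4 kcal/mol at M06-2X/def2-TZVP and 58.6 kcal/mol at ωB97M-V/def2-TZVP.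

Next come the reaction energies. At the level of the geometries the calculation gives a 14.0 kcal/mol reaction energy in electronic energy between the minima at the two ends of the path at B3LYP-D3(BJ)/def2-SVP in the gas phase. The second level gives a 14.5 kcal/mol reaction energy in electronic energy between the minima at the two ends of the path at M06-2X/def2-TZVP//B3LYP-D3(BJ)/def2-SVP in the gas phase. The third level gives a 16.3 kcal/mol reaction energy in electronic energy between the minima at the two ends of the path at ωB97M-V/def2-TZVP//B3LYP-D3(BJ)/def2-SVP in the gas phase.

Now the shifts of the barrier, in the same order. For the second level the calculation says that in electronic energy in the gas phase, the change from B3LYP-D3(BJ)/def2-SVP to M06-2X/def2-TZVP//B3LYP-D3(BJ)/def2-SVP raises the barrier, counted from the minimum at the reactant end of the path, by 6.9 kcal/mol. For the third level it says that in electronic energy in the gas phase, the change from B3LYP-D3(BJ)/def2-SVP to ωB97M-V/def2-TZVP//B3LYP-D3(BJ)/def2-SVP raises the barrier, counted from the minimum at the reactant end of the path, by 5.0 kcal/mol.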